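Start with the drawing, `CC(=O)[N-:9]/[N+:2](C)=[N:1]/C(F)F.C[CH:6]=[CH2:7]>>CC(=O)[N:9]1[N:2](C)[N:1](C(F)F)[CH2:7][C@H:6]1C`, and with what hangs on each reacting atom. N9 carries an acetyl group and the formal negative charge. N2, next to it, carries a methyl group and the formal positive charge, and N1 carries a difluoromethyl group. On the alkene, C6 carries a methyl group and C7 is the methylene end. The new bonds are N1-C7 and N9-C6. The product is a ring of five atoms, three nitrogens and two carbons.

The step drawn here, read from left to right, is a 1,3-dipolar cycloaddition of an azimine to an alkene.

The forecaster thought the acetyl group would spread the negative charge on N9 and make that nitrogen a weaker nucleophile. It expected the difluoromethyl group to pull electron density away from N1. Propene was thought to be only weakly nucleophilic. The forecaster inferred a moderate orbital gap for this pair. It also expected some added resistance at the bond to the substituted carbon. For the overall energy, the forecaster reasoned that trading two pi bonds for two carbon-nitrogen single bonds should pay strongly. It expected some of that gain to be given back by the two weak nitrogen-nitrogen single bonds, the lost acetyl conjugation and lone-pair repulsion in the ring.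

Now to the calculation, which follows the exo path. Here the level is ωB97M-V/def2-TZVP//B3LYP-D3(BJ)/def2-SVP in the gas phase, energies are told in electronic energy and a barrier is measured from the separated molecules, save where something else is named. The transition state stands at a barrier of 12.1 kcal/mol above the separated molecules, in electronic energy at ωB97M-V/def2-TZVP//B3LYP-D3(BJ)/def2-SVP in the gas phase. The blind forecast of 19.0 kcal/mol for the barrier in electronic energy above the separated molecules at ωB97M-V/def2-TZVP//B3LYP-D3(BJ)/def2-SVP in the gas phase lies 6.9 kcal/mol over the calculated value.

A chemist still has to ask which barrier is meant. Zero-point energy comes in next, with a barrier of 13.8 kcal/mol above the separated molecules, in electronic energy with zero-point energy at ωB97M-V/def2-TZVP//B3LYP-D3(BJ)/def2-SVP in the gas phase. The enthalpy of activation is the heat that has to go in, at constant pressure, to bring the reactants to the transition state. Here that heat appears as a barrier of 13.0 kcal/mol above the separated molecules, in enthalpy at ωB97M-V/def2-TZVP//B3LYP-D3(BJ)/def2-SVP in the gas phase. Free energy then brings a barrier of 27.0 kcal/mol above the separated molecules, in free energy (harmonic, 1 atm) at ωB97M-V/def2-TZVP//B3LYP-D3(BJ)/def2-SVP in the gas phase. Treating the low modes by Grimme's scheme gives a barrier of 27.0 kcal/mol above the separated molecules, in free energy (low modes after Grimme, 1 atm) at ωB97M-V/def2-TZVP//B3LYP-D3(BJ)/def2-SVP in the gas phase. Changing the standard state yields a barrier of 25.1 kcal/mol above the separated molecules, in free energy (harmonic, 1 M) at ωB97M-V/def2-TZVP//B3LYP-D3(BJ)/def2-SVP in the gas phase. Both changes in one go give a barrier of 25.1 kcal/mol above the separated molecules, in free energy (low modes after Grimme, 1 M) at ωB97M-V/def2-TZVP//B3LYP-D3(BJ)/def2-SVP in the gas phase.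

The starting point is a choice as well, since the two partners can first sit together as a complex. Counting from there, the calculation has a barrier of 17.7 kcal/mol above the complex of the two partners, in electronic energy at ωB97M-V/def2-TZVP//B3LYP-D3(BJ)/def2-SVP in the gas phase. The same start offers a barrier of 21.6 kcal/mol above the complex of the two partners, in free energy (harmonic, 1 M) at ωB97M-V/def2-TZVP//B3LYP-D3(BJ)/def2-SVP in the gas phase.

Last comes where the step leads. The path ends with a -37.7 kcal/mol reaction energy between the minima at the two ends of the path, in electronic energy at ωB97M-V/def2-TZVP//B3LYP-D3(BJ)/def2-SVP in the gas phase. The geometry method shows a -33.0 kcal/mol reaction energy between the minima at the two ends of the path, in electronic energy at B3LYP-D3(BJ)/def2-SVP in the gas phase. The full molecules show a -56.3 kcal/mol reaction energy between the separate, relaxed molecules of the two sides, in electronic energy at ωB97M-V/def2-TZVP//B3LYP-D3(BJ)/def2-SVP in the gas phase. The blind forecast of -31.0 kcal/mol for the reaction energy in electronic energy between the separate, relaxed molecules of the two sides at ωB97M-V/def2-TZVP//B3LYP-D3(BJ)/def2-SVP in the gas phase lies 25.3 kcal/mol over the calculated value.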